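`CC(C)O[C:2](=[O:7])[CH:3]=[C:8]=[O:5].C[C:10]#[CH:6]`

One group separates the two reactions, and it stands on C10: the partner with the triple bond is `C[C:10]#[CH:6]` in the methyl member and `FC(F)(F)[C:10]#[CH:6]` in the trifluoromethyl member. The other partner is the same in both, `CC(C)O[C:2](=[O:7])[CH:3]=[C:8]=[O:5]`. Nothing else has been touched, and that has to be kept in view at every step. As drawn for the methyl member, the reaction is `CC(C)O[C:2](=[O:7])[CH:3]=[C:8]=[O:5].C[C:10]#[CH:6]>>CC(C)O[c:2]1[o:7][c:10](C)[cH:6][c:8](=[O:5])[cH:3]1`. Read the labels with care. O7 is the oxygen doubly bonded to C2, and C8 stands between C3 and O5. O7 reaches C10 and C8 reaches C6, so a ring closes: O7-C10 and C8-C6 are the two new bonds. The product, `Cc1cc(=O)cc(OC(C)C)o1`, has a six-membered ring.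

The varied group therefore sits directly on an atom that gains a bond. What has to be known? Does the swap alter the barrier, and by how much? Do the two new bonds stand at the same stage in both members? Where does charge sit on the reacting atoms?

A claim about a barrier needs a stated energy. What follows is electronic energy at ωB97M-V/def2-TZVP on geometries from B3LYP-D3(BJ)/def2-SVP in the gas phase wherever nothing else is named, with each barrier counted from the separated molecules. On that footing, from the methyl member to the trifluoromethyl member the barrier in electronic energy above the separated molecules at ωB97M-V/def2-TZVP//B3LYP-D3(BJ)/def2-SVP in the gas phase goes up by 2.4 kcal/mol, from 22.6 kcal/mol to 25.0 kcal/mol. Is one energy method enough for that comparison? The barrier in electronic energy above the separated molecules at B3LYP-D3(BJ)/def2-SVP in the gas phase for the trifluoromethyl member, 16.7 kcal/mol, is higher than that for the methyl member, 14.8 kcal/mol.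

Now the transition states, each examined on its own terms. Bond orders are Wiberg bond orders in the IAO basis and charges are IAO charges, at B3LYP-D3(BJ)/def2-SVP. Where on the path do they stand? The transition state is early in both members. Taking the progress of the step as a whole, the two members are about the same in the mean share of their change in bond order that the two forming bonds have made and the charge on C6, all at the transition state. That leaves the individual bonds to examine, starting with O7-C10, the bond at the changed atom, and setting it beside C8-C6. For the methyl member, C8-C6 is further along than O7-C10 at the transition state of the methyl member. How evenly do the two bonds change in each member? The synchronicity at the transition state of the trifluoromethyl member, 0.89, is larger than that at the transition state of the methyl member, 0.42. Where does each step end? The reaction energy in electronic energy between the separate, relaxed molecules of the two sides at ωB97M-V/def2-TZVP//B3LYP-D3(BJ)/def2-SVP in the gas phase for the methyl member, -44.2 kcal/mol, is higher than that for the trifluoromethyl member, -45.4 kcal/mol.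

The charges remain to be checked, atom by atom. Begin at the atom that carries the group: the charge on C10 at the transition state of the trifluoromethyl member, 0.04 e, is more negative than that at the transition state of the methyl member, 0.17 e. C8, the atom that meets C6, comes next: the charge on C8 at the transition state of the trifluoromethyl member, 0.44 e, is more positive than that at the transition state of the methyl member, 0.40 e. Then O7, the atom that meets C10: the charge on O7 at the transition state of the trifluoromethyl member, -0.45 e, is more positive than that at the transition state of the methyl member, -0.51 e. Which of these charges goes along with the barrier in this pair?

In this pair the lower barrier in electronic energy above the separated molecules at ωB97M-V/def2-TZVP//B3LYP-D3(BJ)/def2-SVP in the gas phase goes with the more negative charge on O7 at the transition state.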